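`O[NH:2][CH3:9].C[C:1](O)=[O:5]`

On one side stands a hydroxylamine that carries a methyl group on nitrogen: N2 bears a hydroxyl group, one hydrogen and the methyl carbon C9. On the other side stands acetic acid: its carboxyl carbon C1 bears a methyl group, a hydroxyl group and the doubly bonded oxygen O5. The step as drawn is `O[NH:2][CH3:9].C[C:1](O)=[O:5]>>C[C:1](O)([O:5][CH3:9])[NH:2]O`. By its class are meant the steps of two public data sets, computed anew, that share its pattern of bonds formed, broken and changed in order between the same elements.

Four atoms take part in the bond changes: C1 and O5 of the acid, N2 and C9 of the hydroxylamine. The hydroxyl group on N2, the hydroxyl group on C1 and the methyl group on C1 stay in place, and no hydrogen changes its position in the step as drawn. Two bonds form and one breaks. N2-C1 forms, joining the nitrogen of the hydroxylamine to the carboxyl carbon. C9-O5 forms, placing the methyl carbon on the oxygen of the carbonyl group. C9-N2 breaks, and this parts the methyl carbon from nitrogen. C1-O5 drops to a single bond. At the saddle point the reacting atoms C1, O5, C9 and N2 form a ring of four atoms. In the product `[CH3:9][O:5][C:1](C)(O)[NH:2]O` no carbonyl group remains: C1 is a saturated carbon with four single bonds, to its methyl group, to its hydroxyl group, to O5, now the oxygen of a methoxy group, and to N2, which bears its hydroxyl group and its hydrogen.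

Counted from the separated molecules: electronic energies, gas phase, geometries from B3LYP-D3(BJ)/def2-SVP throughout. This step's barrier is 72.9 kcal/mol at M06-2X/def2-TZVP and 71.0 kcal/mol at ωB97M-V/def2-TZVP: it moves by -1.9 kcal/mol. Of its class 121 steps are computed alike: for them that move has a median of -1.0 kcal/mol, and eight of ten lie between -2.4 kcal/mol and -0.1 kcal/mol: this step lies inside that span. In eight of ten or more of these steps the class's median, added to the barrier at M06-2X/def2-TZVP, gave the barrier at ωB97M-V/def2-TZVP to within 1.4 kcal/mol: on a next step of the class computed alike allow for that much. On this step itself 72.9 kcal/mol with the median added gives 71.9 kcal/mol, 0.9 kcal/mol from the 71.0 kcal/mol at ωB97M-V/def2-TZVP: within that allowance; without the median added the miss is 1.9 kcal/mol; this step is one of the 121 steps counted.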